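Look at the reacting atoms and at what sits on them, as drawn: `CC(=O)c1ccc([C:2](=[CH2:6])[N-:7][N+:8]#[C:5]C)cc1>>CC(=O)c1ccc([C:2]2=[N:7][N:8]=[C:5](C)[CH2:6]2)cc1`. The step drawn here, read from left to right, is a 1,5-electrocyclisation of an N-vinyl nitrile imine.

What does the reactant carry? C2 bears three things: a benzene ring, the terminal methylene carbon C6, joined to it by a double bond, and N7. That benzene ring has an acetyl group para to C2, and the carbonyl of this acetyl group takes no part in any bond change. N7 carries the formal negative charge, and its neighbour N8 carries the formal positive charge. N8 is joined to C5 by a triple bond, and C5 bears a methyl group. So C2 and C6 make up the vinyl part, while N7, N8 and C5 make up the nitrile imine part.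

Now read along the chain and you have five atoms in a row: C6, C2, N7, N8, C5. Where are its two ends? They are C6, with its two hydrogens, and C5, with its methyl group.

What has to change? C5-C6 forms, and it is the one new bond, joining the two ends of the chain. C2-C6 drops to a single bond. N7-C2 rises to a double bond. C5-N8 goes from a triple bond to a double bond. Does any hydrogen move? None does: C6 has two hydrogens on both sides of the arrow.

The product, `CC(=O)c1ccc([C:2]2=[N:7][N:8]=[C:5](C)[CH2:6]2)cc1`, is a neutral five-membered ring with two adjacent nitrogens. Its methylene carbon C6 links C2, which bears the acetylphenyl group, to C5, which bears the methyl group.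

Gas phase, electronic energies, barriers from the reactant at its lowest located minimum; the geometries come from B3LYP-D3(BJ)/def2-SVP. This step's barrier reads 18.7 kcal/mol at B3LYP/def2-SVP and 17.5 kcal/mol at B3LYP-D3(BJ)/def2-SVP, a move by -1.2 kcal/mol. The class's own record, 100 steps computed alike: a median move of -1.5 kcal/mol, eight of ten from -2.0 kcal/mol to -0.7 kcal/mol: this step lies inside that span. Add the class's median to a barrier at B3LYP/def2-SVP: in eight of ten or more of these steps the sum lay within 0.8 kcal/mol of the barrier at B3LYP-D3(BJ)/def2-SVP; on a next step of the class allow for as much. For this step the sum is 17.2 kcal/mol and the barrier at B3LYP-D3(BJ)/def2-SVP 17.5 kcal/mol: 0.3 kcal/mol apart, within the allowance; with nothing added the two barriers lie 1.2 kcal/mol apart; this step is itself among the 100 steps counted.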